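The bonds to make and to break can be read straight off the drawn reaction: `C[C:6](C)=[C:1]=O.C1C[CH:4]=[CH:5]O1>>C[C:6]1(C)[C:1](=O)[C@@H:4]2CCO[C@H:5]12`. C6-C5 forms and C1-C4 forms, and these are the two new bonds. No bond is lost outright. C6-C1 drops to a single bond, and C4-C5 drops to a single bond.

I take the partners one at a time, the way I would look over two bottles on a shelf. The ketene `C[C:6](C)=[C:1]=O` is a short chain of two cumulated double bonds: C6 carries two methyl groups and a double bond to C1, and C1 carries a double bond to oxygen on its other side. C1 has no hydrogen. The other partner, the dihydrofuran `[CH:4]1=[CH:5]OCC1`, is a five-membered ring with one oxygen and one carbon-carbon double bond. C5 is the alkene carbon joined to the ring oxygen, C4 is the alkene carbon joined to a methylene group, and each of them holds one hydrogen. Two methylene groups complete the ring between C4 and the oxygen.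

Now join them as the labels say. C6, the carbon with the two methyl groups, goes to C5, the carbon that holds the ring oxygen. C1, the carbon with the ketene oxygen, goes to C4. Walk round the new ring in the product `C[C:6]1(C)[C:1](=O)[C@@H:4]2CCO[C@@H:5]21`: C6, C1, C4, C5 and back to C6. That is four carbons, a cyclobutanone, and C1 is now its ketone carbon. The old five-membered ring stays in place, now saturated, and it shares the C4-C5 edge with the cyclobutanone, which gives a fused bicycle. C6 is now a quaternary carbon next to C5, and C4 and C5 are drawn as stereocentres, each with its one hydrogen.

What does it cost to close this ring?

Energies are electronic, at B3LYP-D3(BJ)/def2-SVP; the barrier is counted from the complex of the two partners; each number in a solvent rests on single points at the gas-phase geometries and is set against the gas phase; 0.5 kcal/mol or less counts as about the same. The joining of the two partners comes with a barrier of 15.1 kcal/mol in the gas phase. Acetonitrile lowers the barrier by 4.4 kcal/mol in the conductor-like model and lowers it by 4.5 kcal/mol in SMD. Toluene lowers the barrier by 2.3 kcal/mol in the conductor-like model and lowers it by 2.1 kcal/mol in SMD. Of the two solvents in the conductor-like model, acetonitrile gives the lower barrier, by 2.1 kcal/mol. The charges are IAO charges. The labelled atoms are C6 and C1 of the ketene and C4 and C5 of the ring alkene, where C6-C5 and C1-C4 form while C6-C1 and C4-C5 each drop to a single bond. At the transition state the labelled atoms bear about as much charge, signs aside, as at the reactant end of the path. In every 100 steps computed alike whose labelled atoms bear about as much charge, signs aside, at the transition state, acetonitrile in the conductor-like model lowers the barrier in 54, raises it in 13 and leaves it about the same in 33: this step belongs to the 54 with the lower barrier; in SMD acetonitrile lowers this step's barrier.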